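The bonds that have to be made and broken, named below by their atom labels, are those of the reaction as drawn: `C[NH:7]C.N#[C:8][CH:6](N)N>>N[CH2:6]N.C[N:7](C)[C:8]#N`. In this step a carbon-hydrogen bond forms, a carbon-nitrogen bond forms, a carbon-carbon bond breaks and a hydrogen-nitrogen bond breaks; the steps of its class, steps that start from two molecules, taken from a public data set and computed anew, all share this pattern of bonds between the same elements. The sorting looks at the changing bonds and at which of them share an atom, at nothing beyond in the molecules; the members hold up to 10 non-hydrogen atoms. Dimethylamine is one reactant: its nitrogen N7 bears two methyl groups and the hydrogen H7, and H7 is the sole hydrogen on N7. The other reactant is diaminoacetonitrile, in which the carbon C6 bears two amino groups, one hydrogen and a cyano group. C8 is the carbon of that cyano group: it is triply bonded to the cyano nitrogen and singly bonded to C6, and it bears no hydrogen. Each amino group on C6 bears two hydrogens, and both molecules are neutral as drawn. At N7, N7-H7 breaks and C8-N7 forms, so C8 takes the place of H7. At C6, C6-C8 breaks and C6-H7 forms, so H7 takes the place of C8. At the saddle point, H7, N7, C8 and C6 form a ring of four atoms. New in the products are the cyano group on N7, which now bears two methyl groups and that cyano group in dimethylcyanamide, and the second hydrogen on C6, which now bears two amino groups and two hydrogens in methanediamine. In this class two molecules meet at the saddle point; level, geometries and harmonic frequencies: B3LYP-D3(BJ)/def2-SVP; ideal gases, 298.15 K, 1 atm each; barriers count from the separated molecules. A free energy of activation holds more than the electronic barrier: the changes in zero-point energy and thermal enthalpy, and the entropy change times minus the temperature. This step's barrier goes from 76.8 kcal/mol in electronic energy to 87.1 kcal/mol in free energy: by +10.3 kcal/mol. +12.7 kcal/mol is the entropy term by itself: where two molecules moved and turned freely, one unit does so at the saddle point, and the rest has become vibration. Over 88 counted steps of the class: a median correction of +9.7 kcal/mol, +8.3 kcal/mol to +11.2 kcal/mol for four in five; this step's correction lies inside that range. An estimate for a further step of the class: its electronic barrier and 9.7 kcal/mol on top, give or take 1.5 kcal/mol; at least four counted steps in five bear that out. Here: 86.5 kcal/mol by the sum, 87.1 kcal/mol by the calculation: 0.6 kcal/mol apart, inside the margin. On the same geometries the more reliable ωB97M-V/def2-TZVP gives this step an electronic barrier of 84.3 kcal/mol.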